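What stands on the reacting atoms can be read off the drawing: `C[C:9]#[N+:1][S-:8].C[C:6](C)=[N:2]CC#N>>C[C:9]1=[N:1][S:8][C:6](C)(C)[N:2]1CC#N`.

The step drawn here, read from left to right, is a 1,3-dipolar cycloaddition of a nitrile sulfide to an imine.

Which molecules stand on the left? The left side holds two molecules. The nitrile sulfide `C[C:9]#[N+:1][S-:8]` is a chain of three atoms, C9, N1 and S8, with a formal plus charge on N1 and a formal minus charge on S8. A methyl group stands on C9. The imine `C[C:6](C)=[N:2]CC#N` offers the double bond N2-C6. C6 carries two methyl groups, and N2 carries a cyanomethyl group.

What stands on the right? The right side holds one molecule, `C[C:9]1=[N:1][S:8][C:6](C)(C)[N:2]1CC#N`. It has a five-membered ring and carries no formal charge.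

Which bonds are new, and which are gone? Two bonds form: C9-N2 joins the carbon end of the nitrile sulfide to the imine nitrogen, and S8-C6 joins its sulfur end to the imine carbon. None of the bonds drawn on the left is gone on the right. Among the bonds that stay, N2-C6 drops to a single bond, and C9-N1, triple on the left, stands as a double bond on the right.

The two reaction energies told here are taken between the separate, relaxed molecules of the two sides, as the product side's energy less the reactant side's; everything here is at B3LYP-D3(BJ)/def2-SVP in the gas phase, the geometries and harmonic frequencies too; in this class two molecules become one; free energies are for ideal gases at 298.15 K, each species at 1 atm.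

The correction of this step is +17.5 kcal/mol: its reaction energy is -40.9 kcal/mol in electronic energy and -23.4 kcal/mol in free energy.

+14.8 kcal/mol is the entropy term by itself: two freely moving molecules have become one, which trades translation and rotation for vibration; beside the entropy term stands +2.7 kcal/mol of zero-point energy and thermal enthalpy.

Over all 22,021 computed steps in which two molecules become one, whatever their class, none larger than 28 non-hydrogen atoms, the corrections centre on a median of +18.1 kcal/mol, with four in five between +16.1 kcal/mol and +19.7 kcal/mol; so a step of no known class is estimated by its electronic reaction energy plus 18.1 kcal/mol, with 2.0 kcal/mol as the margin. That margin comes from the classes counted, most of them cycloadditions, and does not hold for every class: many steps that join two molecules add only about 15 kcal/mol.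

In this one class 69 steps are counted: median correction +17.5 kcal/mol, four fifths of them between +15.9 kcal/mol and +18.8 kcal/mol; the step told here stands inside that range.

With the class known, add 17.5 kcal/mol to a further step's electronic reaction energy to get the one in free energy, with a margin of 1.6 kcal/mol, that range's farthest reach from its median; the two margins come from how far the corrections scatter; the error of the level itself is in neither.

For this step the coarser estimate is -22.8 kcal/mol, the computed value -23.4 kcal/mol: 0.6 kcal/mol away, inside the coarser rule's margin of 2.0 kcal/mol.

The class's rule on this step: -40.9 kcal/mol plus 17.5 kcal/mol gives -23.4 kcal/mol, which is the computed value to the tenth; the nearer estimate is the class's.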